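`CC(C)c1ccc(-[c:3]2[n:8][s:6][c:5](=O)[o:1]2)cc1`

C3-O1, S6-C5, C3-N8 and C5-O1 are the bonds to watch in `CC(C)c1ccc(-[c:3]2[n:8][s:6][c:5](=O)[o:1]2)cc1>>CC(C)c1ccc([C:3]#[N+:8][S-:6])cc1.O=[C:5]=[O:1]`. As drawn, from left to right, this step is a loss of carbon dioxide from a 1,3,4-oxathiazol-2-one to a nitrile sulfide.

The reactant, `CC(C)c1ccc(-[c:3]2[n:8][s:6][c:5](=O)[o:1]2)cc1`, holds a five-membered heterocycle with one oxygen, one sulfur, one nitrogen and two carbons in the ring. A benzene ring hangs off that heterocycle, and it carries an isopropyl group in the para position. Going round the heterocycle from the carbon that bears the aryl group: C3 is bonded to N8 and to O1. N8 goes on to S6, S6 goes on to C5, and C5 closes back to O1. C5 also carries a carbonyl oxygen outside the ring. That puts O1 between the two ring carbons, and S6 between N8 and C5.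

Two ring bonds break, C3-O1 and S6-C5, and the drawing shows no bond forming between atoms that were apart. Those two cuts split the ring into two pieces: C5 with its two oxygens on one side, and C3, N8 and S6 with the aryl group on the other. The aryl group stays on C3, and nothing changes in the benzene ring or the isopropyl group as drawn.

New in `CC(C)c1ccc([C:3]#[N+:8][S-:6])cc1` is an open chain: C3-N8 is drawn as a triple bond, N8 bears a formal positive charge, and S6, now terminal, bears a formal negative charge. In `O=[C:5]=[O:1]`, C5-O1 is a double bond, and C5 bears no other neighbour than its two oxygens.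

Both barriers are electronic energies in the gas phase, counted from the reactant at its lowest located minimum, on geometries from B3LYP-D3(BJ)/def2-SVP. This step's barrier is 33.5 kcal/mol at B3LYP-D3(BJ)/def2-SVP and 32.9 kcal/mol at B3LYP-D3(BJ)/def2-TZVP: it moves by -0.6 kcal/mol. Over 97 steps of the class, computed alike, that change has a median of -0.6 kcal/mol; its middle eight tenths run from -0.8 kcal/mol to -0.3 kcal/mol: this step lies inside that span. For a next step of this class computed alike: add the class's median to the barrier at B3LYP-D3(BJ)/def2-SVP and allow for 0.3 kcal/mol: so near the sum came to the barrier at B3LYP-D3(BJ)/def2-TZVP in eight of ten or more of these steps. On this step itself 33.5 kcal/mol with the median added gives 32.9 kcal/mol, 0.0 kcal/mol from the 32.9 kcal/mol at B3LYP-D3(BJ)/def2-TZVP: within that allowance. On the same geometries the more reliable ωB97M-V/def2-TZVP gives this step a barrier of 41.0 kcal/mol.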